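Notes on this one, starting from what is drawn. Reading the labels in `Br/[CH:1]=[CH:5]\[CH2:9][O:3][CH:4]=[CH2:6]>>Br[C@H:1]([CH2:6][CH:4]=[O:3])[CH:5]=[CH2:9]`: C1 carries the bromine and one hydrogen, and it is double-bonded to C5. C5 has one hydrogen and links to C9, a methylene carbon. C9 is bonded to the ether oxygen O3. On the far side of O3 stands C4, with one hydrogen, double-bonded to the methylene end C6. So the chain runs C1, C5, C9, O3, C4, C6: six atoms in a row, with a carbon-carbon double bond toward each end and the oxygen in the middle. As drawn, the bromine and C9 stand on the same side of the C1-C5 double bond.

Now the product. The two ends of the chain, C1 and C6, are bonded to each other there, and the oxygen has parted from C9. C6-C1 forms. O3-C9 breaks. C4-O3 rises to a double bond, and the product ends in an aldehyde group. C9-C5 rises to a double bond. C6-C4 drops to a single bond. C5-C1 drops to a single bond. The drawn count of double bonds stays at two on each side, but both have moved. C9, a methylene next to oxygen in the reactant, is the methylene end of a vinyl group in the product. C6, a methylene end in the reactant, is the methylene linking C1 to the aldehyde carbon C4.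

The bromine stays on C1, and no bond to it is among those that change. C1 ends up with four different groups: bromine, hydrogen, the vinyl group and the chain to the aldehyde. It is a stereocentre, drawn as one enantiomer. In the optimised transition state the reacting atoms form a ring of six atoms, a boat.

No structure was relaxed in a solvent: each number there rests on single points at the gas-phase geometries and is set against the gas phase; energies are electronic, at B3LYP-D3(BJ)/def2-SVP, the barrier counted from the minimum at the reactant end of the path; 0.5 kcal/mol or less counts as about the same. The calculation gives this step a barrier of 35.5 kcal/mol in the gas phase. With the conductor-like model, acetonitrile lowers the barrier by 1.1 kcal/mol; toluene lowers it by 0.5 kcal/mol: the second counts as about the same as in the gas phase. With SMD, acetonitrile lowers the barrier by 1.0 kcal/mol; toluene lowers it by 0.7 kcal/mol. The conductor-like model and SMD lie within 0.5 kcal/mol of each other in the barrier, for each solvent. The charges are IAO charges. The labelled atoms are the six of the drawn chain, C1, C5, C9, O3, C4 and C6: at them C6-C1 forms, O3-C9 breaks, C4-O3 rises to a double bond, C9-C5 rises to a double bond, C6-C4 drops to a single bond and C5-C1 drops to a single bond. Signs aside, the labelled atoms bear 0.16 e more charge at the transition state than at the reactant end of the path. Of every 100 steps computed alike whose labelled atoms bear over 0.10 e more charge, signs aside, at the transition state, acetonitrile in the conductor-like model lowers the barrier in 64, leaves it about the same in 20 and raises it in 16: this step is one of the 64 with the lower barrier; in SMD acetonitrile lowers this step's barrier.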